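`c12[n:8][c:4]([c:7]([NH:6]C3CCCCC3)n1cccc2)-[c:5]1[cH:3]ccc2ccc[cH:1][c:9]12`

We begin with a naphthalene and a fused imidazopyridine, whose six-membered and five-membered rings share a nitrogen and a carbon. A single bond joins them, from C5 of the naphthalene to C4 of the five-membered ring. Here is the molecule on the board: `c12[n:8][c:4]([c:7]([NH:6]C3CCCCC3)n1cccc2)-[c:5]1[cH:3]ccc2ccc[cH:1][c:9]12` Within the five-membered ring, C4 has two neighbours, N8 and C7. C7 carries N6, and N6 bears one hydrogen and a cyclohexyl ring. Start and end share this drawing, and every bond stays in place throughout. We read the drawing first, then turn to calculated shapes and energies. Behind energies and coordinates stands OrbMol v2, which is a neural network potential. The bond that moves is C5-C4, and the naphthalene turns against the imidazopyridine about it. The step is the passage of two linked aromatic rings through one plane. Now we look at the four atoms that flank this bond. Around C5-C4, C3 bears a hydrogen, C9 belongs to a fused ring, N8 is bare and C7 bears a nitrogen substituent. Going through the plane brings C9 past N8 and C3 past C7.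

The drawing leaves several questions open. How far from the plane do the two ring systems sit at each stage? Which atoms come nearest as they cross? Does the angle at C4 open, and does the C5-C4 bond stretch? What does the passage cost, and does the end lie level with the start?

We follow the motion through three points: the starting form, the top of the barrier and the final form. In the starting form the twist of one ring against the other is about 55°, at the top of the barrier 12°, in the final form about 50°. The torsion angle C9-C5-C4-C7 is -168° at the top of the barrier. Where C9 passes N8, the nearest approach is H1···N8 at 2.12 Å, and where C3 passes C7, the nearest approach is H3···N6 at 2.25 Å. In the starting form the angle C5-C4-C7 is 125°, at the top of the barrier 128°, in the final form 127°. C5-C4 measures 1.49 Å at the top of the barrier, against 1.48 Å in the starting form and 1.48 Å in the final form.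

Now we write the energies beside the shapes. The measure is gas-phase electronic energy, from the starting minimum. The path crosses a saddle point 4.0 kcal/mol above the start. The barrier is that of one starting conformer. The end lies at 0.4 kcal/mol against the start, which counts as level. The potential imitates ωB97M-V/def2-TZVPD. On the board, we leave the cyclohexyl ring and the fused rings as drawn, and we circle C5-C4 once again. Only this passage was computed, not the one that brings C9 past C7.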